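`FC(F)c1cccc[n:6]1.C[C:2](=[O:5])[O:8][OH:3]`

The ring carbon next to N6 carries a difluoromethyl group, a carbon with two fluorines and one hydrogen, and N6 itself has no substituent in the starting pyridine. In the other molecule, peracetic acid, O3 carries H3 and is joined to O8, and O8 is joined to the acetyl carbon C2, which also has a methyl group and a double bond to O5. The reaction as drawn is `FC(F)c1cccc[n:6]1.C[C:2](=[O:5])[O:8][OH:3]>>FC(F)c1cccc[n+:6]1[O-:3].C[C:2]([OH:5])=[O:8]`. The step drawn here, read from left to right, is an oxidation of a pyridine at nitrogen to its N-oxide by a peracid. The two molecules on the left give two on the right: the N-oxide of the difluoromethyl pyridine, `[O-:3][n+:6]1ccccc1C(F)F`, and acetic acid, `C[C:2](=[O:8])[OH:5]`. Two bonds are new on the product side, N6-O3 and H3-O5. Two are gone, O3-O8 and O3-H3. O3 passes from O8 to N6 and ends as the single oxygen on the ring nitrogen, drawn with a negative charge on O3 and a positive charge on N6. H3 passes from O3 to O5. At the acetyl end, C2-O5 drops to a single bond, with O5 as the hydroxyl oxygen of acetic acid, and O8-C2 rises to a double bond, with O8 as its carbonyl oxygen. A reaction energy is the difference between the separate, relaxed molecules of the two sides; one set of geometries, optimised at B3LYP-D3(BJ)/def2-SVP, serves both levels; the energies are electronic, in the gas phase. This step's reaction energy reads -25.1 kcal/mol at B3LYP-D3(BJ)/def2-SVP and -20.2 kcal/mol at ωB97M-V/def2-TZVP: a shift of +4.9 kcal/mol. Within the class, over 58 counted steps, shifts run from +3.8 kcal/mol to +5.0 kcal/mol in eight cases of ten, with a median of +4.1 kcal/mol; among those counted, this step lies inside that span. Given a further step of the class, its reaction energy at B3LYP-D3(BJ)/def2-SVP plus 4.1 kcal/mol stands for the one at ωB97M-V/def2-TZVP; the margin is 0.9 kcal/mol, as far as that span reaches from the median; such a margin covers the move from one level to the other and says nothing of the error left at the second. Applied to this step, the rule turns -25.1 kcal/mol into -21.0 kcal/mol (plus 4.1 kcal/mol), where ωB97M-V/def2-TZVP gives -20.2 kcal/mol; the difference, 0.8 kcal/mol, is inside the margin.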